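Which bonds change in the step `CC(=O)[C:3]#[N+:7][O-:5].COC[C:4]#[N:8]>>COC[c:4]1[o:5][n:7][c:3](C(C)=O)[n:8]1`, and how high is its barrier? An acetyl group sits on C3, joined to it through the carbonyl carbon, and the one other neighbour of C3 is N7. A methoxymethyl group sits on C4: its methylene carbon is bonded directly to C4 and carries the ether oxygen, which bears the methyl group. The step drawn here, read from left to right, is a 1,3-dipolar cycloaddition of a nitrile oxide to a nitrile. In the nitrile oxide the chain of reacting atoms runs C3, N7, O5. C3 and N7 are joined by a triple bond as drawn, N7 bears a formal positive charge, and O5, bonded to N7 alone, bears a formal negative charge. In the nitrile, C4 and N8 are joined by a triple bond, and N8 has no other neighbour and no formal charge. Two bonds form in this step: C3-N8 and O5-C4. The carbon end of the chain meets the nitrogen of the nitrile, and the oxygen end of the chain meets the carbon of the nitrile. At the saddle point the reacting atoms form a ring of five atoms. Neither the acetyl group nor the methoxymethyl group has a bond on the list of changes. The product holds a new five-membered ring, and it carries no formal charges. In that ring C3-N7 and N8-C4 are ring bonds, drawn triple no more; C3 bears the acetyl group, C4 bears the methoxymethyl group, and O5 now links N7 to C4. Geometries from B3LYP-D3(BJ)/def2-SVP; on them electronic energies in the gas phase, barriers from the separated molecules. Between B3LYP-D3(BJ)/def2-SVP and B3LYP-D3(BJ)/def2-TZVP this step's barrier moves by +3.0 kcal/mol: from 7.0 kcal/mol to 10.0 kcal/mol. That move has a median of +2.8 kcal/mol in its class (32 steps computed alike) and runs from +1.9 kcal/mol to +3.6 kcal/mol in eight of ten: this step lies inside that span. What to allow for on a next step of this class computed alike: 0.9 kcal/mol around the barrier at B3LYP-D3(BJ)/def2-SVP with the class's median added, as in eight of ten or more of these steps. This step's own sum, 9.8 kcal/mol, misses its barrier at B3LYP-D3(BJ)/def2-TZVP by 0.2 kcal/mol: within the allowance; with nothing added the two barriers lie 3.0 kcal/mol apart; this step is one of the 32 steps counted.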